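Student: If I quote a barrier for this ring closure, how much does the number depend on the level I name with it?

Let us start with the step itself, read from its structures. The reactant is `[H]/[N:1]=[CH:2]\[C-:9]=[O+:6]\[H]`. It is a short open chain. At one end stands N1, which carries a hydrogen and is drawn with a double bond to C2. C2 carries one hydrogen and is joined to C9. C9 bears a formal negative charge and has no hydrogen of its own; its other neighbour is O6, drawn with a double bond to C9, a formal positive charge and a hydrogen. The product is `[C:9]1([OH:6])=[CH:2][NH:1]1`. Here N1, C2 and C9 make up a ring, O6 is a hydroxyl group on C9, and both formal charges are gone.

What has to happen can be read from the two drawings. N1-C9 forms, and this is the only new bond. N1-C2 drops to a single bond. C9-C2 rises to a double bond. C9-O6 drops to a single bond. No bond is broken outright and no hydrogen moves. At the saddle point the reacting atoms form a ring of three atoms, namely N1, C2 and C9.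

Now your question can be put sharply. The saddle point and the minima on both sides of it were optimised once, at one level; every other level was then applied to those same structures. How high is the climb at the level that gave the structures? What do the other levels make of it? By how much does each one move the number? One convention comes before any energy: the level is B3LYP-D3(BJ)/def2-SVP in the gas phase and the energies are given in electronic energy, unless something else is named; a barrier is counted from the minimum at the reactant end of the path.

The barriers come next, one level after another: keeping the structures of the saddle point and of the minima on both sides as B3LYP-D3(BJ)/def2-SVP gave them, the barrier in electronic energy above the minimum at the reactant end of the path in the gas phase is 34.5 kcal/mol at B3LYP-D3(BJ)/def2-SVP, 34.4 kcal/mol at B3LYP/def2-SVP, 36.2 kcal/mol at M06-2X/def2-TZVP and 39.0 kcal/mol at ωB97M-V/def2-TZVP.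

The reaction energy deserves a look of its own. At the level of the structures the calculation gives a reaction energy in electronic energy between the minima at the two ends of the path at B3LYP-D3(BJ)/def2-SVP in the gas phase that comes to 9.3 kcal/mol. Next to it stands a reaction energy in electronic energy between the minima at the two ends of the path at B3LYP/def2-SVP//B3LYP-D3(BJ)/def2-SVP in the gas phase that comes to 9.2 kcal/mol. The third level gives a reaction energy in electronic energy between the minima at the two ends of the path at M06-2X/def2-TZVP//B3LYP-D3(BJ)/def2-SVP in the gas phase that comes to 5.3 kcal/mol. The fourth gives a reaction energy in electronic energy between the minima at the two ends of the path at ωB97M-V/def2-TZVP//B3LYP-D3(BJ)/def2-SVP in the gas phase that comes to 9.4 kcal/mol.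

That leaves the shifts of the barrier, taken in the same order of levels. According to the calculation, in electronic energy in the gas phase, the change from B3LYP-D3(BJ)/def2-SVP to B3LYP/def2-SVP//B3LYP-D3(BJ)/def2-SVP moves the barrier, counted from the minimum at the reactant end of the path, by 0.1 kcal/mol, which counts as about the same. For the next level, in electronic energy in the gas phase, the change from B3LYP-D3(BJ)/def2-SVP to M06-2X/def2-TZVP//B3LYP-D3(BJ)/def2-SVP raises the barrier, counted from the minimum at the reactant end of the path, by 1.7 kcal/mol. For the remaining level, in electronic energy in the gas phase, the change from B3LYP-D3(BJ)/def2-SVP to ωB97M-V/def2-TZVP//B3LYP-D3(BJ)/def2-SVP raises the barrier, counted from the minimum at the reactant end of the path, by 4.5 kcal/mol.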